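Exam question: follow the reaction `CC[C:8]#[N+:5][O-:9].Cl[CH:7]=[CH2:2]>>CC[C:8]1=[N:5][O:9][C@H:7](Cl)[CH2:2]1` from the reactant end to the product end, and state where its transition state lies and how its new bonds change along the way.

The ring of atoms in which the bonds change has five members: C8, N5, O9, C7 and C2. The step drawn here, read from left to right, is a 1,3-dipolar cycloaddition of a nitrile oxide to an alkene. The nitrile oxide `CC[C:8]#[N+:5][O-:9]` carries an ethyl group on C8 and a triple bond from C8 to N5, with a formal positive charge on N5 and a formal negative charge on O9. The alkene `Cl[CH:7]=[CH2:2]` has a chlorine atom on C7, and C2 is its methylene end, joined to C7 by a double bond. Each ring atom comes from one of the two partners: C8, N5 and O9 from the nitrile oxide, C7 and C2 from the alkene. In the product `CC[C:8]1=[N:5][O:9][C@H:7](Cl)[CH2:2]1`, C8 keeps the ethyl group, C7 keeps the chlorine and also carries O9, and C2 stands between C7 and C8. Two bonds form: C8-C2 joins the carbon of the nitrile oxide to the methylene end of the alkene, and O9-C7 joins the oxygen to the carbon with the chlorine. C2-C7 drops to a single bond. C8-N5 is drawn triple on the left and double on the right. What remains open is where the transition state stands on the path, how high it stands, and how the two new bonds share out the change.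

What follows is electronic energy at B3LYP-D3(BJ)/def2-SVP in the gas phase, with each barrier counted from the complex of the two partners, wherever nothing else is named. The bond orders are of Wiberg's kind, in the IAO basis. Take the pair C8 and C2 and the pair O9 and C7: once 2% of the stretch of the path in which the bonds change lies behind, the electronic energy at B3LYP-D3(BJ)/def2-SVP in the gas phase has come to 10.9 kcal/mol above the complex of the two partners; C8-C2 measures 2.53 Å (bond order 0.07), O9-C7 measures 2.65 Å (0.05).

Where on the path does the transition state lie? The transition state lies at 30% of the stretch of the path in which the bonds change. How high does it stand? The calculation gives a barrier of 16.8 kcal/mol above the complex of the two partners, in electronic energy at B3LYP-D3(BJ)/def2-SVP in the gas phase. Right beside it stands a barrier of 18.8 kcal/mol above the complex of the two partners, in electronic energy at ωB97M-V/def2-TZVP//B3LYP-D3(BJ)/def2-SVP in the gas phase. How far have the forming bonds moved in bond order there? At the transition state the two forming bonds stand, on average, at 26% of their change in bond order; under 40% counts as early and over 60% as late, so it is early; the per cent of the stretch measures something else, the place on the way.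

Do C8-C2 and O9-C7 change together or one after the other? Along the path O9-C7 lags behind C8-C2. For the two forming bonds, C8-C2 is half changed at 40% of the stretch of the path in which the bonds change, and O9-C7 is half changed at 58% of that stretch.

Look again at C8 with C2 and O9 with C7: once 77% of the stretch of the path in which the bonds change lies behind, the electronic energy at B3LYP-D3(BJ)/def2-SVP in the gas phase has come to 13.7 kcal/mol below the complex of the two partners; C8-C2 measures 1.59 Å (bond order 0.93), O9-C7 measures 1.88 Å (0.69). The path goes on beyond the point at 77% of that stretch: the energy there is still 25.7 kcal/mol above the minimum at the product end of the path. The step has a reaction energy of -39.4 kcal/mol between the minima at the two ends of the path, in electronic energy at B3LYP-D3(BJ)/def2-SVP in the gas phase. This step's reaction energy is better taken from ωB97M-V/def2-TZVP, which on the same geometries gives -48.0 kcal/mol.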